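Question: for the ring contraction `O=[c:2]1o[cH:7][cH:3][nH:1]1>>[H]/[N:1]=[CH:3]/[C@@H:7]1O[C:2]1=O`, what did a forecast made from the structures alone expect of the barrier and the transition state, and what does the calculation give?

The forecaster could see the two drawn structures, the list of bonds that change, and the method that would be applied. It could see no energy, no length and no bond order from the calculation. The reactant `O=[c:2]1[nH:1][cH:3][cH:7]o1` is a ring of five atoms in which the carbonyl carbon C2 is bonded to the ring oxygen and to N1. The product `[H]/[N:1]=[CH:3]/[C@@H:7]1O[C:2]1=O` is a ring of three atoms that holds C2, C7 and that same oxygen, with an imine group outside it. To get there, C2-N1 breaks and C2-C7 forms. N1-C3 rises to a double bond, and C3-C7 drops to a single bond. The four reacting atoms N1, C2, C7 and C3 make up a ring of four atoms at the transition state.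

The forecaster reasoned that the reactant would lose the delocalization of the nitrogen lone pair into the carbonyl group. It expected the exocyclic imine to give too little in return, so that the step should cost much energy overall. The forecaster concluded that the transition state should therefore be late. It also argued that a delocalized bond would have to break with no outside partner to assist, and that this should make the climb very costly. For the geometry, the forecaster pictured the ring oxygen as a pivot that would hold C2 close to C7 throughout. It expected the forming bond to be still clearly longer than a single bond at the saddle point. The breaking bond should, in the forecaster's view, be considerably stretched while the nitrogen lone pair would turn toward the new imine.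

Now the calculation, geometry first. The path starts with C2-N1 at 1.38 Å at the reactant end of the path and ends with C2-C7 at 1.47 Å at the product end of the path. At the saddle point the calculation gives 1.84 Å for C2-C7 and 2.02 Å for C2-N1 at the transition state. A word on terms: by bond order is meant the Wiberg bond order in the IAO basis, by charge the IAO charge, at B3LYP-D3(BJ)/def2-SVP. The calculation finds that C2-N1 has covered 70% of the way to its product bond order at the transition state, while C2-C7 has covered 41% of the way to its product bond order. On the sequence, along the path C2-N1 changes before C2-C7, and the path has a single stage. Over both bonds, the two forming and breaking bonds have made 55% of their change in bond order on average at the transition state.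

For the energies, what follows is electronic energy at ωB97M-V/def2-TZVP on geometries from B3LYP-D3(BJ)/def2-SVP in the gas phase wherever nothing else is named, with each barrier counted from the minimum at the reactant end of the path. The calculation gives a reaction energy of 45.2 kcal/mol in electronic energy between the minima at the two ends of the path at ωB97M-V/def2-TZVP//B3LYP-D3(BJ)/def2-SVP in the gas phase. For the height of the saddle point, the same saddle point gives a barrier in electronic energy above the minimum at the reactant end of the path in the gas phase of 84.6 kcal/mol at B3LYP-D3(BJ)/def2-SVP, 85.7 kcal/mol at M06-2X/def2-TZVP and 83.9 kcal/mol at ωB97M-V/def2-TZVP.

The verdicts, guess by guess. On the forming bond: the blind forecast of 1.85 Å for C2-C7 at the transition state came out 0.01 Å too long, which counts as a hit. On the breaking bond: the forecast of 2.02 Å for C2-N1 came out exactly right, which counts as a hit. On the place of the saddle point along the path: the blind forecast that the transition state would be late does not hold: this is a central transition state. On the height: the blind forecast of 66.0 kcal/mol for the barrier in electronic energy above the minimum at the reactant end of the path at ωB97M-V/def2-TZVP//B3LYP-D3(BJ)/def2-SVP in the gas phase came out 17.9 kcal/mol too low.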